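`CS(=O)(=O)[N:7]=[N+:9]=[N-:3].c1cc([C:5]#[CH:2])ccn1`

Only one position changes in this series: the group on C5, where a 4-pyridyl, a 3-furyl, a 4-bromophenyl and a 2-furyl group are tried in turn. The other partner stays the same throughout, the sulfonyl azide `CS(=O)(=O)N=[N+]=[N-]`. With the 4-pyridyl group, the reaction as drawn is `CS(=O)(=O)[N:7]=[N+:9]=[N-:3].c1cc([C:5]#[CH:2])ccn1>>CS(=O)(=O)[n:7]1[n:9][n:3][c:5](-c2ccncc2)[cH:2]1`.

Every member makes the same two new bonds. N7-C2 forms between the nitrogen that bears the sulfonyl group and the alkyne carbon that bears hydrogen. N3-C5 forms between the terminal nitrogen at the other end of the azide and the alkyne carbon that bears the varied group. N9 stands between N7 and N3 on both sides of the arrow. The product holds a ring of five atoms, three nitrogens and two carbons, and no atom is lost on the way there.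

What differs sits directly on a reacting atom: in each member the varied ring is joined through one of its carbons to C5, and C5 is the atom that takes up N3. As drawn, the members fall into two pairs. The alkynes `[CH:2]#[C:5]c1ccoc1` and `[CH:2]#[C:5]c1ccco1` carry a five-membered ring with one oxygen. In the 2-furyl member the carbon joined to C5 is bonded to that oxygen, and in the 3-furyl member another carbon stands between them. The alkynes `[CH:2]#[C:5]c1ccncc1` and `[CH:2]#[C:5]c1ccc(Br)cc1` carry a six-membered ring. In the 4-pyridyl member a ring nitrogen stands opposite the carbon joined to C5, and in the 4-bromophenyl member a bromine stands on the ring carbon in that place.

Three questions are open. How high is the barrier for each group, and does either pairing show in it? Which other quantity changes from member to member? And how far has each new bond come at the transition state?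

For the energies, here the level is ωB97M-V/def2-TZVP//B3LYP-D3(BJ)/def2-SVP in the gas phase, energies are told in electronic energy and a barrier is measured from the separated molecules, save where something else is named. Set the 4-pyridyl group beside the 3-furyl group: the barrier in electronic energy above the separated molecules at ωB97M-V/def2-TZVP//B3LYP-D3(BJ)/def2-SVP in the gas phase for the 4-pyridyl member, 20.4 kcal/mol, and that for the 3-furyl member, 19.9 kcal/mol, are about the same. The remaining two groups make the second comparison: the barrier in electronic energy above the separated molecules at ωB97M-V/def2-TZVP//B3LYP-D3(BJ)/def2-SVP in the gas phase for the 2-furyl member, 19.0 kcal/mol, is lower than that for the 4-bromophenyl member, 20.9 kcal/mol. Across all four groups the calculation finds a range of 1.9 kcal/mol between the lowest and the highest value of the barrier in electronic energy above the separated molecules at ωB97M-V/def2-TZVP//B3LYP-D3(BJ)/def2-SVP in the gas phase in the series.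

Now the reaction energies. Ring closure comes with a reaction energy for the 4-pyridyl member of -67.1 kcal/mol in electronic energy between the separate, relaxed molecules of the two sides at ωB97M-V/def2-TZVP//B3LYP-D3(BJ)/def2-SVP in the gas phase. Beside it stands a reaction energy for the 3-furyl member of -66.4 kcal/mol in electronic energy between the separate, relaxed molecules of the two sides at ωB97M-V/def2-TZVP//B3LYP-D3(BJ)/def2-SVP in the gas phase. The calculation then has a reaction energy for the 4-bromophenyl member of -66.7 kcal/mol in electronic energy between the separate, relaxed molecules of the two sides at ωB97M-V/def2-TZVP//B3LYP-D3(BJ)/def2-SVP in the gas phase. There is also a reaction energy for the 2-furyl member of -67.7 kcal/mol in electronic energy between the separate, relaxed molecules of the two sides at ωB97M-V/def2-TZVP//B3LYP-D3(BJ)/def2-SVP in the gas phase.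

The account moves next to the transition state itself, and for this part the bond orders are of Wiberg's kind, in the IAO basis, at B3LYP-D3(BJ)/def2-SVP. Where on the path does it stand? The transition state is early in all four members.

The two new bonds can then be taken one at a time. N7-C2 has made 24% of its change in bond order at the transition state of the 4-pyridyl member, and N3-C5 has made 22% of its change in bond order. Which of the two has come further there? At the transition state of the 4-pyridyl member, N7-C2 and N3-C5 are about equally far along. The same question can be put to a member with the oxygen ring. N7-C2 has made 23% of its change in bond order at the transition state of the 2-furyl member, and N3-C5 has made 22% of its change in bond order. At the transition state of the 2-furyl member, N7-C2 and N3-C5 are about equally far along. Two more members complete the account: the two forming bonds have made 23% of their change in bond order on average at the transition state of the 3-furyl member, and the two forming bonds have made 23% of their change in bond order on average at the transition state of the 4-bromophenyl member.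

A distance can be read at the same point. The optimised structures have N3-C5 measuring 2.24 Å at the transition state of the 4-pyridyl member and N3-C5 measuring 2.23 Å at the transition state of the 3-furyl member. The remaining two structures show N3-C5 measuring 2.24 Å at the transition state of the 4-bromophenyl member and N3-C5 measuring 2.24 Å at the transition state of the 2-furyl member.

How evenly do the two bonds change? The saddle points carry a synchronicity of 0.94 at the transition state of the 4-pyridyl member and a synchronicity of 0.99 at the transition state of the 3-furyl member. The other two groups give a synchronicity of 0.97 at the transition state of the 4-bromophenyl member and a synchronicity of 0.97 at the transition state of the 2-furyl member.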